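`C[n:9]1[n:3][c:7](-c2ccc(Cl)cc2)[o:2][c:1]1=O`

Notes for later, on the ring with the methyl group and the chlorophenyl group. Read the drawing before anything else. N9 carries the methyl group and is bonded to N3 and to C1. C1 carries the carbonyl oxygen outside the ring and is bonded to O2. O2 is bonded to C7, and C7 carries the chlorophenyl group and is bonded to N3. The ring of the reactant has five members. Each of the two ring carbons has a substituent off the ring, and the methyl group is on the nitrogen next to the carbonyl carbon.

The whole step as drawn: `C[n:9]1[n:3][c:7](-c2ccc(Cl)cc2)[o:2][c:1]1=O>>C[N-:9][N+:3]#[C:7]c1ccc(Cl)cc1.O=[C:1]=[O:2]`.

The step drawn here, read from left to right, is a loss of carbon dioxide from a 1,3,4-oxadiazol-2(3H)-one to a nitrile imine.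

Comparing the two sides, C7-O2 and N9-C1 break. Those are two ring bonds, and breaking them cuts the ring into two fragments. One fragment holds C1, O2 and the carbonyl oxygen, and it is drawn as carbon dioxide, with C1-O2 drawn double. The other holds N9, N3 and C7 along with the methyl and chlorophenyl groups. In that fragment C7-N3 is drawn triple, N3 carries a formal plus charge and N9 a formal minus charge. What the drawing leaves open is the energy along the way and how the two breaking bonds share the path.

Conventions for these notes: unless something else is named, an energy here is an electronic energy at B3LYP-D3(BJ)/def2-SVP in the gas phase, and a barrier is counted from the minimum at the reactant end of the path. By bond order is meant the Wiberg bond order in the IAO basis, by charge the IAO charge.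

Partway along the path, how long are C7-O2 and N9-C1, and what is the energy there? 26% into the stretch of the path in which the bonds change, the electronic energy at B3LYP-D3(BJ)/def2-SVP in the gas phase stands at 43.9 kcal/mol above the minimum at the reactant end of the path; C7-O2 is 1.97 Å long (bond order 0.55), N9-C1 is 1.47 Å long (0.93).

Where does the transition state lie? The transition state comes at 55% of the stretch of the path in which the bonds change. The computed climb to it comes to a 55.0 kcal/mol barrier in electronic energy above the minimum at the reactant end of the path at B3LYP-D3(BJ)/def2-SVP in the gas phase. Beside that stands a 61.2 kcal/mol barrier in electronic energy above the minimum at the reactant end of the path at ωB97M-V/def2-TZVP//B3LYP-D3(BJ)/def2-SVP in the gas phase. The path has a single stage.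

Do C7-O2 and N9-C1 change together or one after the other? Along the path N9-C1 lags behind C7-O2. C7-O2 is half changed at 27% of the stretch of the path in which the bonds change, and N9-C1 is half changed at 57% of that stretch.

How far have the bond changes come at the transition state? Judged by how far the bond changes have come at the transition state, 69% on average (under 40% early, over 60% late), the transition state is late; the per cent of the stretch says where it lies on the way, which is another measure.

And where do C7-O2 and N9-C1 stand at the close of the stretch? 100% into the stretch of the path in which the bonds change, the electronic energy at B3LYP-D3(BJ)/def2-SVP in the gas phase stands at 48.5 kcal/mol above the minimum at the reactant end of the path; C7-O2 is 2.95 Å long (bond order 0.01), N9-C1 is 2.25 Å long (0.13).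

At 100% of that stretch the path is not yet at its end: the energy there lies 5.5 kcal/mol above the minimum at the product end of the path.

The calculation gives a reaction energy of 43.0 kcal/mol in electronic energy between the minima at the two ends of the path at B3LYP-D3(BJ)/def2-SVP in the gas phase.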